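What happens when this amine meets this bromide, which bonds are involved, and how high is the barrier on the way?

Begin with the drawing, since everything can be read forward from it: `COC(C[N:1](C)C)OC.[CH3:9][Br:6]>>COC(C[N+:1](C)(C)[CH3:9])OC.[Br-:6]`. On the left, N1 carries two methyl groups and a methylene group, and that methylene group leads on to a carbon bearing two methoxy groups. The other partner is small: C9 is the carbon of a methyl group, and it is bound to Br6. On the right, N1 has four carbon neighbours and a formal positive charge, and Br6 stands alone as bromide. So two bonds change: N1-C9 forms and C9-Br6 breaks.

As drawn, from left to right, this step is a Menshutkin reaction (an amine with an alkyl halide).

Now for what one might foresee from the structures alone. The forecaster pictured a single concerted event, and it expected one transition state with N1 partly bonded to C9 and C9 still partly bonded to Br6. It reasoned that Br6 is soft and polarizable, so C9-Br6 should stretch ahead of N1-C9. The forecaster expected the transition state to sit midway along the bond changes. It judged that the two oxygens would lower the nucleophilicity of N1 a little and that attack at the methyl carbon would be unhindered; it guessed a figure for the barrier from that.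

Now to the calculation: what follows is electronic energy at B3LYP-D3(BJ)/ma-def2-SVP (with p functions on hydrogen) in a conductor-like polarizable continuum model of acetonitrile wherever nothing else is named, with each barrier counted from the complex of the two partners; the geometries were optimised in that medium too. By bond order is meant the Wiberg bond order in the IAO basis, by charge the IAO charge.

Begin with N1, C9 and Br6: 1% into the stretch of the path in which the bonds change, the electronic energy at B3LYP-D3(BJ)/ma-def2-SVP (with p functions on hydrogen) in a conductor-like polarizable continuum model of acetonitrile stands at 2.0 kcal/mol above the complex of the two partners; N1-C9 is 2.58 Å long (bond order 0.07), C9-Br6 is 2.04 Å long (0.91).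

Where does the transition state lie? The transition state lies at 35% of the stretch of the path in which the bonds change. On its position, the blind forecast that the transition state would be central does not hold: judged by how far the bond changes have come, the transition state is early.

The climb to that saddle point comes out as a 6.5 kcal/mol barrier in electronic energy above the complex of the two partners at B3LYP-D3(BJ)/ma-def2-SVP (with p functions on hydrogen) in a conductor-like polarizable continuum model of acetonitrile. Alongside it stands a 10.8 kcal/mol barrier in electronic energy above the complex of the two partners at ωB97M-V/def2-TZVP//B3LYP-D3(BJ)/ma-def2-SVP (with p functions on hydrogen) in a conductor-like polarizable continuum model of acetonitrile. For the height of the climb, the blind forecast of 23.0 kcal/mol for the barrier in electronic energy above the complex of the two partners at B3LYP-D3(BJ)/ma-def2-SVP (with p functions on hydrogen) in a conductor-like polarizable continuum model of acetonitrile lies 16.5 kcal/mol over the calculated value.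

The blind forecast that the path would run in one stage holds: the path runs in one stage.

Take the midpoint of each bond's change: C9-Br6 is half changed at 45% of the stretch of the path in which the bonds change, and N1-C9 is half changed at 52% of that stretch. As to the sequence, the blind forecast that C9-Br6 would change before N1-C9 along the path has the numbers leaning in its favour: they put C9-Br6 ahead, though not by enough on every measure for a firm call.

Then look at N1-C9 and C9-Br6 once more: 95% into the stretch of the path in which the bonds change, the electronic energy at B3LYP-D3(BJ)/ma-def2-SVP (with p functions on hydrogen) in a conductor-like polarizable continuum model of acetonitrile stands at 18.9 kcal/mol below the complex of the two partners; N1-C9 is 1.62 Å long (bond order 0.86), C9-Br6 is 2.84 Å long (0.06).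

At 95% of that stretch the path is not yet at its end: the energy there lies 9.1 kcal/mol above the minimum at the product end of the path. The step has a reaction energy of -28.0 kcal/mol in electronic energy between the minima at the two ends of the path at B3LYP-D3(BJ)/ma-def2-SVP (with p functions on hydrogen) in a conductor-like polarizable continuum model of acetonitrile.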